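`C/[N+:3]([CH2-:2])=[CH:4]/C#N.CC(C)(C)[CH:5]=[CH2:1]>>CC(C)(C)[C@H:5]1[CH2:2][N:3](C)[C@@H:4](C#N)[CH2:1]1`

`C/[N+:3]([CH2-:2])=[CH:4]/C#N.C1CC1[CH:5]=[CH2:1]>>C[N:3]1[CH2:2][C@@H:5](C2CC2)[CH2:1][C@H:4]1C#N`

As drawn, from left to right, either reaction is a 1,3-dipolar cycloaddition of an azomethine ylide to an alkene.

A single group separates the two reactions: the tert-butyl member carries a tert-butyl group on C5, an alkene carbon that gains a bond in the reaction, and the cyclopropyl member carries a cyclopropyl group on that same atom. The azomethine ylide is the same molecule in both. It is built on a chain of three atoms, C2, N3 and C4. C2 is a methylene end with a formal negative charge; N3 bears a methyl group and a formal positive charge and is drawn double to C4; C4 carries a hydrogen and a cyano group. The alkene's other carbon, C1, is an unsubstituted methylene end. In both members C4-C1 forms and C2-C5 forms, and C1-C5 drops to a single bond. The carbon-nitrogen double bond of the ylide becomes a single bond, and the drawn products carry no formal charges. Each product is a five-membered ring holding one nitrogen. Its ring atoms run in the order N3, C2, C5, C1, C4, and the cyano group and the methyl group stay on their atoms.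

The kind of energy and the medium stay the same throughout: electronic energy, in the gas phase; the energies at both levels rest on the geometries optimised at B3LYP-D3(BJ)/def2-SVP; gaps of 1.0 kcal/mol or less are left uncalled; either member's barrier starts from the separated molecules.

At M06-2X/def2-TZVP, the tert-butyl member has a barrier of 4.7 kcal/mol and the cyclopropyl member one of 2.2 kcal/mol: the two lie 2.5 kcal/mol apart, and the cyclopropyl member has the lower barrier.

For the tert-butyl member the barrier at ωB97M-V/def2-TZVP is 4.4 kcal/mol, for the cyclopropyl member it is 2.1 kcal/mol; between the two lies a gap of 2.3 kcal/mol, the cyclopropyl member being the lower.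

The change from M06-2X/def2-TZVP to ωB97M-V/def2-TZVP moves the tert-butyl member's barrier by -0.3 kcal/mol and the cyclopropyl member's by -0.1 kcal/mol; the cyclopropyl member's barrier less the tert-butyl member's makes a gap of -2.5 kcal/mol before the change and of -2.3 kcal/mol after, a move of 0.2 kcal/mol.

For the 93 pairs counted in this class, which 110 reactions make up, a barrier's move has a median size of 0.2 kcal/mol, a gap's move one of 0.2 kcal/mol, and eight of ten gaps move by no more than 0.4 kcal/mol; where the gap is called at M06-2X/def2-TZVP, in 60 pairs, the order holds at ωB97M-V/def2-TZVP in 56, turns in none and is too close to call in 4; the count takes in this pair too.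

As for a further pair of this class, the estimate of the gap at ωB97M-V/def2-TZVP is the gap at M06-2X/def2-TZVP, to within 0.4 kcal/mol in eight cases of ten; the barriers themselves move no further in this class: 0.2 kcal/mol in the median against 0.2 kcal/mol; how true either level is lies outside these numbers.

With 0.2 kcal/mol, the move of this pair's gap lies within the allowance of 0.4 kcal/mol; the pair's order holds: the cyclopropyl member has the lower barrier at M06-2X/def2-TZVP and at ωB97M-V/def2-TZVP.

How often such an estimate holds was counted on some computed cases of the class; for further cases it may hold less often.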